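`C[N:3]([O:4][CH3:9])[C:2](N)=O`

Two bonds have to change places before anything else can be asked: C9-O4 breaks and C9-N3 forms. In `C[N:3]([O:4][CH3:9])[C:2](N)=O` the methyl carbon C9 hangs on the oxygen O4, and O4 is bonded to the nitrogen N3, which also carries a methyl group and the carbonyl carbon C2. In `C[N+:3]([O-:4])([C:2](N)=O)[CH3:9]` the same methyl group sits on N3. As drawn, N3 then bears a positive formal charge and O4 a negative one. The methyl group moves from one atom to its direct neighbour, and the whole step reads `C[N:3]([O:4][CH3:9])[C:2](N)=O>>C[N+:3]([O-:4])([C:2](N)=O)[CH3:9]`.

What has to be known of such a step? How high is the saddle point above the starting minimum, and how much does that height depend on the level that is asked? A number means nothing until its convention is fixed. For what comes next, the level is B3LYP-D3(BJ)/def2-SVP in the gas phase and the energies are given in electronic energy, unless something else is named; a barrier is counted from the minimum at the reactant end of the path.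

The saddle point and both minima were optimised at that level, so it is the place to begin. The climb for the methyl shift comes out as a 73.6 kcal/mol barrier in electronic energy above the minimum at the reactant end of the path at B3LYP-D3(BJ)/def2-SVP in the gas phase. Where does the product minimum lie? The same structures yield a reaction energy of 15.8 kcal/mol in electronic energy between the minima at the two ends of the path at B3LYP-D3(BJ)/def2-SVP in the gas phase.

What is left when the dispersion term is taken off and all else is kept? A single point then returns a 74.6 kcal/mol barrier in electronic energy above the minimum at the reactant end of the path at B3LYP/def2-SVP//B3LYP-D3(BJ)/def2-SVP in the gas phase. As for the term itself, at B3LYP-D3(BJ)/def2-SVP, in electronic energy, the D3(BJ) dispersion term lowers the barrier, counted from the minimum at the reactant end of the path, by 1.1 kcal/mol. For the two ends of the path this level has a reaction energy of 17.5 kcal/mol in electronic energy between the minima at the two ends of the path at B3LYP/def2-SVP//B3LYP-D3(BJ)/def2-SVP in the gas phase.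

What does a level with another name and another basis set say of the same structures? The next single point puts the methyl shift at a 75.0 kcal/mol barrier in electronic energy above the minimum at the reactant end of the path at M06-2X/def2-TZVP//B3LYP-D3(BJ)/def2-SVP in the gas phase. Set against the starting level, in electronic energy in the gas phase, the change from B3LYP-D3(BJ)/def2-SVP to M06-2X/def2-TZVP//B3LYP-D3(BJ)/def2-SVP raises the barrier, counted from the minimum at the reactant end of the path, by 1.5 kcal/mol. Beside it stands a reaction energy of 13.6 kcal/mol in electronic energy between the minima at the two ends of the path at M06-2X/def2-TZVP//B3LYP-D3(BJ)/def2-SVP in the gas phase.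

One level remains to be asked, with the same two questions. Its answer for the saddle point is a 72.3 kcal/mol barrier in electronic energy above the minimum at the reactant end of the path at ωB97M-V/def2-TZVP//B3LYP-D3(BJ)/def2-SVP in the gas phase. Between the two minima it finds a reaction energy of 13.3 kcal/mol in electronic energy between the minima at the two ends of the path at ωB97M-V/def2-TZVP//B3LYP-D3(BJ)/def2-SVP in the gas phase. Measured against the level of the geometry, in electronic energy in the gas phase, the change from B3LYP-D3(BJ)/def2-SVP to ωB97M-V/def2-TZVP//B3LYP-D3(BJ)/def2-SVP lowers the barrier, counted from the minimum at the reactant end of the path, by 1.2 kcal/mol.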